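`C1(CC[C@H](C(C)C)[C@H](C=1)c1c(OC[CH:9]=[CH2:8])[c:4]c(c(c1O)C(=O)CCc1ccccc1)O)C`

A: The bonds to look at are C9-C4 and C8-C9 in `C1(CC[C@H](C(C)C)[C@H](C=1)c1c(OC[CH:9]=[CH2:8])[c:4]c(c(c1O)C(=O)CCc1ccccc1)O)C>>c1ccc(CCC(c2c(O)[c:4]3c(OC[C@@H:9]3[CH2:8])c([C@@H]3[C@H](CCC(=C3)C)C(C)C)c2O)=O)cc1`. C9-C4 forms, C8-C9 becomes single, and no bond breaks as drawn.

B: What sits on the reacting atoms?

A: C4 is the aryl carbon that bears the radical. One of its ring neighbours carries a hydroxyl group, and the other carries the ether oxygen of the allyl group. C9 is the inner alkene carbon, joined to the methylene next to that oxygen, and C8 is the terminal methylene.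

B: What does the drawn product show?

A: A new ring holds the ether oxygen, its methylene, and two aryl carbons, and C8 is a methylene radical on C9. The change drawn is a closure of a five-membered ring by an aryl radical at an allyl group.

B: How far apart are the two carbons at the saddle point, and how long is the alkene bond there?

A: The calculation shows a C9-C4 separation of 2.40 Å in the transition structure, next to C8-C9 measuring 1.34 Å at the saddle.

B: And the alkene bond on either side?

A: The optimised structures have C8-C9 at 1.32 Å at the start of the path and C8-C9 measuring 1.48 Å at the path's end.

B: Which length does the new bond reach?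

A: The computed value is C9-C4 measuring 1.51 Å at the product end.

B: How high does the barrier lie?

A: For the energies, the scale is gas-phase electronic energy, from the path's first minimum. The energies and structures rest on a neural network potential named OrbMol v2. The climb comes out as a barrier of 1.1 kcal/mol. The path started from a single initial conformer.

B: Where does the step finish?

A: The computation gives a -37.8 kcal/mol reaction energy from one end of the path to the other. The potential approximates ωB97M-V in def2-TZVPD.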